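`Clc1ccc([C:1]#[N+:3][S-:4])cc1.N#CC[CH:9]=[CH2:7]>>N#CC[C@H:9]1[C:1](c2ccc(Cl)cc2)=[N:3][S:4][CH2:7]1`

`CCC[C:1]#[N+:3][S-:4].N#CC[CH:9]=[CH2:7]>>CCC[C:1]1=[N:3][S:4][CH2:7][C@H:9]1CC#N`

The two reactions drawn here belong to one class: read from left to right, each is a 1,3-dipolar cycloaddition of a nitrile sulfide to an alkene.

Same in both: the alkene. It has a terminal double bond, C9-C7, with C7 as the methylene end. C9 carries a cyanomethyl side chain, meaning a methylene and then the cyano group. The nitrile sulfide core is shared too: an open chain of C1, N3 and S4, with C1-N3 drawn as a triple bond, a formal plus charge on N3 and a formal minus charge on S4.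

The bond changes are also the same for both. C1-C9 and S4-C7 form, and no bond breaks. C9-C7 drops to a single bond. C1-N3 is drawn triple in the nitrile sulfide and double in the product. The nitrogen-sulfur bond is single on both sides, and the formal charges are gone from the drawn product.

The one thing changed is the group on C1. The 4-chlorophenyl member has a benzene ring there, attached through one ring carbon, with chlorine on the ring carbon opposite. The propyl member has a straight chain of three carbons there. In both members this group stands directly on a reacting atom, one that gains a bond.

Each product is a five-membered ring of one sulfur, one nitrogen and three carbons. The varied group stays on C1, the cyanomethyl side chain stays on C9, and C7 is now a ring methylene bonded to S4.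

No lower barrier is named where the two lie within 1.0 kcal/mol; a barrier means, for both members, the height above the separated molecules; the energies at both levels rest on the geometries optimised at B3LYP-D3(BJ)/def2-SVP; the barriers are given in electronic energy, in the gas phase.

The barriers at B3LYP-D3(BJ)/def2-SVP are 4.9 kcal/mol for the 4-chlorophenyl member and 3.8 kcal/mol for the propyl member, a gap of 1.1 kcal/mol with the propyl member as the lower.

At B3LYP-D3(BJ)/def2-TZVP, the 4-chlorophenyl member has a barrier of 7.5 kcal/mol and the propyl member one of 6.8 kcal/mol, a gap of 0.7 kcal/mol: too close to call.

With the change of level the 4-chlorophenyl member's barrier moves by +2.6 kcal/mol and the propyl member's by +3.0 kcal/mol; the gap between the two, counted as the propyl member's barrier less the 4-chlorophenyl member's, changes from -1.1 kcal/mol to -0.7 kcal/mol, by 0.4 kcal/mol.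

Taking the counted pairs of the class together, 522 pairs of 364 reactions, a gap moves by 0.4 kcal/mol in the median where a barrier moves by 2.7 kcal/mol (sizes alone), and by 0.8 kcal/mol or less in eight pairs of ten; the order that is called at B3LYP-D3(BJ)/def2-SVP, in 284 pairs, stands at B3LYP-D3(BJ)/def2-TZVP in 254, is turned round in none and is too close to call in 30; the count takes in this pair too.

Should a further pair of this class come up, what the gap is at B3LYP-D3(BJ)/def2-SVP serves as the estimate at B3LYP-D3(BJ)/def2-TZVP, and eight of ten stay within 0.8 kcal/mol of that; the barriers themselves move at least twice as far: 2.7 kcal/mol in the median against 0.4 kcal/mol; these numbers are on the change of level alone, not on how true either level is.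

The gap of this pair moves by 0.4 kcal/mol, which lies within the 0.8 kcal/mol that covers eight cases of ten; and the order that is called at B3LYP-D3(BJ)/def2-SVP cannot be called at B3LYP-D3(BJ)/def2-TZVP.

How often such an estimate holds was counted on some computed cases of the class; for further cases it may hold less often.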